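`C/[CH:2]=[N:9]/[C:3](=O)[CH2:4]O`

Notes to self: one step, one molecule falling apart into two. C2 carries a methyl group and the hydrogen H2, and it is double-bonded to N9. N9 carries the acyl carbon C3, which holds a carbonyl oxygen and the methylene carbon C4, and C4 carries a hydroxyl group. As drawn: `C/[CH:2]=[N:9]/[C:3](=O)[CH2:4]O>>O[CH3:4].C[C-:2]=[N+:9]=[C:3]=O`. Steps of two public data sets, computed anew, with the same pattern of forming, breaking and order-changing bonds between the same elements make up its class.

The reactant, `C/[CH:2]=[N:9]/[C:3](=O)[CH2:4]O`, is an open-chain imine with an acyl group on its nitrogen, and the acyl group ends in that hydroxyl-bearing methylene. No second reactant comes in. Keep the atoms straight: C2 and C4 are linked through N9 and C3, and H2 has to get from the one carbon to the other. C2-H2 breaks and C4-H2 is the new bond. C4-C3 breaks, which cuts the chain between the methylene carbon and the acyl carbon. C3-N9 rises to a double bond. C2-N9 is drawn double on both sides of the arrow, with formal charges on it in the product. At the saddle point the reacting atoms C2, H2, C4, C3 and N9 form a ring of five atoms. The methyl group on C2, the hydroxyl group on C4 and the carbonyl oxygen on C3 stay on their carbons throughout.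

C4 leaves with its hydroxyl group and H2 as methanol, `CO`. The other product, `C[C-:2]=[N+:9]=[C:3]=O`, has C3 double-bonded to both N9 and its oxygen, N9 with a formal positive charge, and C2 with its methyl group, no hydrogen and a formal negative charge.

Geometries from B3LYP-D3(BJ)/def2-SVP; on them electronic energies in the gas phase, barriers from the minimum at the reactant end of the path. This step's barrier is 90.9 kcal/mol at M06-2X/def2-TZVP and 90.5 kcal/mol at ωB97M-V/def2-TZVP: it moves by -0.4 kcal/mol. The class's own record, 48 steps computed alike: a median move of +0.3 kcal/mol, eight of ten from -0.4 kcal/mol to +1.1 kcal/mol: this step lies at the lower edge of that span. The class's median move, +0.3 kcal/mol, is small: what counts on a next step of this class computed alike is the allowance: the barrier at M06-2X/def2-TZVP with the median added came within 0.8 kcal/mol of the barrier at ωB97M-V/def2-TZVP in eight of ten or more of these steps. For this step too the sum came within the allowance: 91.2 kcal/mol, 0.7 kcal/mol from its barrier at ωB97M-V/def2-TZVP; with nothing added the two barriers lie 0.4 kcal/mol apart; this step is one of the 48 steps counted.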